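`CC[C:5]#[N+:4][CH2-:6].C[Si](C)(C)[C:8]#[CH:2]>>CC[C:5]1=[N:4][CH2:6][CH:2]=[C:8]1[Si](C)(C)C`

`CC[C:5]#[N+:4][CH2-:6].COc1ccc([C:8]#[CH:2])cc1>>CC[C:5]1=[N:4][CH2:6][CH:2]=[C:8]1c1ccc(OC)cc1`

Each of the two reactions drawn here, read from left to right, is a 1,3-dipolar cycloaddition of a nitrile ylide to an alkyne.

One thing changes between the two drawings: the group on C8 of the alkyne. The trimethylsilyl member has a silicon atom bonded to C8, and that silicon carries three methyl groups. The 4-methoxyphenyl member has a benzene ring bonded to C8 through one ring carbon, with the methoxy group on the ring carbon opposite. The other molecule is identical in both: the nitrile ylide, with an ethyl group on C5, C5 triple-bonded to N4, and N4 bonded to the methylene end C6. As drawn, N4 carries the positive formal charge and C6 the negative one. The alkyne in each member is terminal: C8 is triple-bonded to C2, and C2 bears one hydrogen.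

In both reactions two bonds form, C5-C8 and C6-C2, and no bond breaks. C8-C2 drops to a double bond. The varied group stands directly on C8, an atom that gains a bond; C2, the other alkyne carbon, carries just its hydrogen. Each product is a neutral five-membered ring with one nitrogen in it. In that ring the carbon bearing the ethyl group is double-bonded to the nitrogen. C6 is now a plain methylene between N4 and C2. The ethyl group stays on C5, the varied group stays on C8, and these two ring atoms are neighbours.

No lower barrier is named where the two lie within 1.0 kcal/mol; the energies at both levels rest on the geometries optimised at B3LYP-D3(BJ)/def2-SVP; every barrier below is an electronic energy in the gas phase; both members' barriers are counted from the separated molecules.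

At M06-2X/def2-TZVP the calculation gives 5.9 kcal/mol for the trimethylsilyl member and 8.5 kcal/mol for the 4-methoxyphenyl member: the two lie 2.6 kcal/mol apart, and the trimethylsilyl member has the lower barrier.

At ωB97M-V/def2-TZVP the barrier is 5.4 kcal/mol for the trimethylsilyl member and 7.9 kcal/mol for the 4-methoxyphenyl member: the two lie 2.5 kcal/mol apart, and the trimethylsilyl member has the lower barrier.

The trimethylsilyl member's barrier moves by -0.5 kcal/mol from M06-2X/def2-TZVP to ωB97M-V/def2-TZVP, the 4-methoxyphenyl member's by -0.6 kcal/mol; the gap, the 4-methoxyphenyl member's barrier less the trimethylsilyl member's, goes from +2.6 kcal/mol to +2.5 kcal/mol: a move of 0.1 kcal/mol.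

Taking the counted pairs of the class together, 218 pairs of 239 reactions, barriers move by 0.4 kcal/mol in the median, gaps by 0.2 kcal/mol, each taken without its sign; in eight of ten pairs the gap moves by 0.3 kcal/mol at most; the order that is called at M06-2X/def2-TZVP, in 131 pairs, stands at ωB97M-V/def2-TZVP in 126, is turned round in none and is too close to call in 5; this pair is one of those counted.

As for a further pair of this class, the gap at M06-2X/def2-TZVP stands for the gap at ωB97M-V/def2-TZVP, give or take 0.3 kcal/mol in eight cases of ten; a single barrier is another matter: its median move, 0.4 kcal/mol, is at least twice the gap's, 0.2 kcal/mol; these numbers leave aside how near either level comes to the truth.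

Here the gap moves by 0.1 kcal/mol, which is within the allowance of 0.3 kcal/mol; the pair's order holds: the trimethylsilyl member has the lower barrier at M06-2X/def2-TZVP and at ωB97M-V/def2-TZVP.

How often such an estimate holds was counted on some computed cases of the class; for further cases it may hold less often.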